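`CC(C)(C)O[C:7]1=[CH:5][C@H:3](C)[N:9]=[N:6][CH2:8]1`

What happens to the loss of nitrogen from this ring when the group on C7 is changed from dimethoxymethyl to tert-butoxy?

Let us begin with the drawings, before any energy. The tert-butoxy member is `C[C@H:3]1[CH:5]=[C:7](OC(C)(C)C)[CH2:8][N:6]=[N:9]1` and the dimethoxymethyl member is `COC(OC)[C:7]1=[CH:5][C@@H:3](C)[N:9]=[N:6][CH2:8]1`. Each is a six-membered ring that holds two neighbouring nitrogen atoms joined by a double bond. C3 carries a methyl group and is bonded to N9, while C8 is a methylene carbon bonded to N6. C5 and C7 share the carbon-carbon double bond. In the reaction, C3-N9 and C8-N6 break and nitrogen leaves. C3-C5 and C7-C8 each rise to a double bond and N6-N9 rises to a triple bond, while C5-C7 drops to a single bond.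

The varied group stands on C7, next to C8, one of the two carbons that loses its bond to nitrogen. In the tert-butoxy member an oxygen is attached directly to C7. In the dimethoxymethyl member a saturated carbon bearing two methoxy groups is attached there.

From these structures the forecaster reasoned that the carbons would give up electron density to the departing nitrogen. It expected the oxygen on C7 to donate a lone pair into the ring double bond. It reasoned that this should help C8-N6 break. The forecaster thought the dimethoxymethyl group could not conjugate with that double bond. It expected the two oxygens of that group to act as inductive acceptors. The forecaster concluded that the tert-butoxy member would have the lower barrier, and it guessed a size for the gap.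

What follows is electronic energy at ωB97M-V/def2-TZVP on geometries from B3LYP-D3(BJ)/def2-SVP in the gas phase wherever nothing else is named, with each barrier counted from the reactant at its lowest located minimum. On the ordering of the two members: the blind forecast that the tert-butoxy member would have the lower barrier holds: the barrier in electronic energy above the reactant at its lowest located minimum at ωB97M-V/def2-TZVP//B3LYP-D3(BJ)/def2-SVP in the gas phase for the dimethoxymethyl member, 18.2 kcal/mol, is higher than that for the tert-butoxy member, 16.8 kcal/mol. The blind forecast of 2.5 kcal/mol for the gap by which the tert-butoxy member would lie below the other, both barriers taken in electronic energy above the reactant at its lowest located minimum at ωB97M-V/def2-TZVP//B3LYP-D3(BJ)/def2-SVP in the gas phase, came out 1.1 kcal/mol too large, which counts as a hit. In the calculation, the barrier in electronic energy above the reactant at its lowest located minimum at ωB97M-V/def2-TZVP//B3LYP-D3(BJ)/def2-SVP in the gas phase of the tert-butoxy member lies 1.4 kcal/mol below that of the dimethoxymethyl member.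

Now look at the transition state of each member. The bond to ask about now is C8-N6, then C3-N9. The charges are IAO charges and the bond orders are of Wiberg's kind, in the IAO basis, at B3LYP-D3(BJ)/def2-SVP. C8-N6 and C3-N9 are about equally far along at the transition state of the tert-butoxy member, and at the transition state of the dimethoxymethyl member, C3-N9 and C8-N6 are about equally far along. Along the path, the transition state is central in both members. Across the pair, the two members are about the same in the share of its change in bond order that C3-N9 has made, the share of its change in bond order that C8-N6 has made, the charge on C3, the charge on N6 and the charge on N9, all at the transition state. C8 carries the charge to compare: the charge on C8 at the transition state of the dimethoxymethyl member, -0.22 e, is more positive than that at the transition state of the tert-butoxy member, -0.26 e.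

Where the step ends, the reaction energy in electronic energy between the separate, relaxed molecules of the two sides at ωB97M-V/def2-TZVP//B3LYP-D3(BJ)/def2-SVP in the gas phase for the tert-butoxy member, -34.7 kcal/mol, is lower than that for the dimethoxymethyl member, -33.1 kcal/mol.

A last comparison lets you see how far the effect hangs on the method: the barrier in electronic energy above the reactant at its lowest located minimum at B3LYP-D3(BJ)/def2-SVP in the gas phase for the dimethoxymethyl member, 13.7 kcal/mol, and that for the tert-butoxy member, 13.6 kcal/mol, are about the same.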